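Exam question: describe how the following step runs from its reactant to its products, naming the bonds that change, the position of the transition state and the height of the barrier.

The reactant end holds `COC(OC)[C@H:9](C(C)C)[C:8](=O)[N:4]=[N+:5]=[N-:7]`, with every bond standing as drawn. C9 carries one hydrogen, an isopropyl group, a dimethoxymethyl group and the carbonyl carbon C8. C8 is bonded to N4, and N4 opens the azide chain N4, N5, N7, with a formal positive charge on N5 and a formal negative charge on N7. The whole step as drawn is `COC(OC)[C@H:9](C(C)C)[C:8](=O)[N:4]=[N+:5]=[N-:7]>>COC(OC)[C@H:9](C(C)C)[N:4]=[C:8]=O.[N:5]#[N:7]`. As drawn, from left to right, this step is a Curtius rearrangement.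

Reading the two sides against each other, C9-C8 breaks, N4-N5 breaks and C9-N4 forms: two bonds are lost and one new bond appears. C9 is bonded to C8 on the left and to N4 on the right. C8-N4 rises to a double bond, and C8 keeps its oxygen. N5 and N7 leave as a molecule of nitrogen, joined by a triple bond.

Three things are open: the place of the transition state, the height of the climb to it, and the sequence of the bond changes. For the energies, what follows is electronic energy at B3LYP-D3(BJ)/def2-SVP in the gas phase wherever nothing else is named, with each barrier counted from the minimum at the reactant end of the path. The bond orders are of Wiberg's kind, in the IAO basis.

Where does the transition state lie? The transition state lies at 24% of the stretch of the path in which the bonds change, and judged by how far the bond changes have come, the transition state is early. How high is the climb to that saddle point? The calculation gives a barrier in electronic energy above the minimum at the reactant end of the path at B3LYP-D3(BJ)/def2-SVP in the gas phase that comes to 33.4 kcal/mol. Beside it stands a barrier in electronic energy above the minimum at the reactant end of the path at ωB97M-V/def2-TZVP//B3LYP-D3(BJ)/def2-SVP in the gas phase that comes to 25.4 kcal/mol.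

The path runs in one stage. Do the bonds change together or one after the other? Along the path C9-N4 lags behind N4-N5, and along the path C9-C8 lags behind N4-N5. At what point of the stretch is each bond midway? N4-N5 is half changed at 16% of the stretch of the path in which the bonds change, C9-C8 is half changed at 47% of that stretch and C9-N4 is half changed at 54% of that stretch. How do the two bonds at C9 compare at the saddle point? C9-C8 and C9-N4 are about equally far along at the transition state.

The atoms to look at next are C9 and N4, the pair that the new bond joins. At 50% of the stretch of the path in which the bonds change the electronic energy at B3LYP-D3(BJ)/def2-SVP in the gas phase is 20.1 kcal/mol above the minimum at the reactant end of the path, with C9-N4 at 1.96 Å (bond order 0.44), C9-C8 at 1.76 Å (0.45), N4-N5 at 2.21 Å (0.07).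

The atoms to look at once more are C9, C8 and N4. At 100% of that stretch the energy is -24.4 kcal/mol, with C9-N4 at 1.51 Å (bond order 0.88), C9-C8 at 2.13 Å (0.06), N4-N5 at 2.77 Å (0.01).

The point at 100% of that stretch is not the path's end: its energy stands 23.9 kcal/mol above the minimum at the product end of the path. The step has a reaction energy in electronic energy between the minima at the two ends of the path at B3LYP-D3(BJ)/def2-SVP in the gas phase that comes to -48.3 kcal/mol. On the same geometries the more reliable ωB97M-V/def2-TZVP gives this step a reaction energy of -56.6 kcal/mol.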